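In `COC(=O)[C:4](/[CH:1]=[CH:7]/c1cccc(F)c1)=[N+:6]=[N-:3]>>COC(=O)[C:4]1=[CH:1][C@@H:7](c2cccc(F)c2)[N:3]=[N:6]1`, C4 carries the ester group and the diazo unit, with N6 bound to it and N3 at the terminus. C4 also bears C1, which is doubly bound to C7, and C7 carries the fluorophenyl group.

What must change? The new bond is C7-N3, which joins the terminal nitrogen to the far alkene carbon. The drawn product holds a five-membered ring. In the same step C1-C4 rises to a double bond, and C7-C1 and C4-N6 each drop to a single bond.

As drawn, from left to right, this step is a 1,5-electrocyclisation of a vinyldiazo compound to a 3H-pyrazole.

How hard should the closure be? The forecaster pictured six pi electrons redistributing in a cyclic array. It reasoned that the ester group would slow the closure by delocalising the negative charge of the diazo carbon. The forecaster judged that the closing ring of five atoms would cost only a small distortion. One would expect a barrier that such a compound could clear on gentle warming.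

And where should the step end? The forecaster reasoned that replacing a high-energy diazo function by a ring with a new carbon-nitrogen sigma bond would release energy. The loss of aryl conjugation should temper that gain, but the step should stay clearly downhill.

How high is the climb? What follows is electronic energy at ωB97M-V/def2-TZVP on geometries from B3LYP-D3(BJ)/def2-SVP in the gas phase wherever nothing else is named, with each barrier counted from the minimum at the reactant end of the path. The closure faces a barrier in electronic energy above the minimum at the reactant end of the path at ωB97M-V/def2-TZVP//B3LYP-D3(BJ)/def2-SVP in the gas phase that comes to 28.0 kcal/mol. The blind forecast of 19.0 kcal/mol for the barrier in electronic energy above the minimum at the reactant end of the path at ωB97M-V/def2-TZVP//B3LYP-D3(BJ)/def2-SVP in the gas phase was 9.0 kcal/mol too low.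

What becomes of that number when the kind of energy changes? Zero-point energy enters next, and the calculation has a barrier in electronic energy with zero-point energy above the minimum at the reactant end of the path at ωB97M-V/def2-TZVP//B3LYP-D3(BJ)/def2-SVP in the gas phase that comes to 27.0 kcal/mol. Enthalpy brings a barrier in enthalpy above the minimum at the reactant end of the path at ωB97M-V/def2-TZVP//B3LYP-D3(BJ)/def2-SVP in the gas phase that comes to 26.3 kcal/mol. The harmonic treatment of free energy stands at a barrier in free energy (harmonic, 1 atm) above the minimum at the reactant end of the path at ωB97M-V/def2-TZVP//B3LYP-D3(BJ)/def2-SVP in the gas phase that comes to 28.1 kcal/mol. Grimme's treatment of the low modes gives a barrier in free energy (low modes after Grimme, 1 atm) above the minimum at the reactant end of the path at ωB97M-V/def2-TZVP//B3LYP-D3(BJ)/def2-SVP in the gas phase that comes to 27.8 kcal/mol.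

One choice remains. The standard state of a free energy for dissolved species names the reference concentration at which every species is counted. The molar reference brings a barrier in free energy (harmonic, 1 M) above the minimum at the reactant end of the path at ωB97M-V/def2-TZVP//B3LYP-D3(BJ)/def2-SVP in the gas phase that comes to 28.1 kcal/mol. Beside it stands a barrier in free energy (low modes after Grimme, 1 M) above the minimum at the reactant end of the path at ωB97M-V/def2-TZVP//B3LYP-D3(BJ)/def2-SVP in the gas phase that comes to 27.8 kcal/mol.

Where does the step lead? The geometry method reports a reaction energy of 8.0 kcal/mol in electronic energy between the minima at the two ends of the path at B3LYP-D3(BJ)/def2-SVP in the gas phase. The step closes with a reaction energy of -2.1 kcal/mol in electronic energy between the minima at the two ends of the path at ωB97M-V/def2-TZVP//B3LYP-D3(BJ)/def2-SVP in the gas phase. The blind forecast of -22.0 kcal/mol for the reaction energy in electronic energy between the minima at the two ends of the path at ωB97M-V/def2-TZVP//B3LYP-D3(BJ)/def2-SVP in the gas phase was 19.9 kcal/mol too low.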